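How high is the barrier of this step, and which of the numbers quoted for it do I call the barrier?

Look first at what sits on the reacting atoms in `CC(C)/[CH:1]=[S+:8]/[O-:2].Clc1cccc([C:5]#[CH:7])c1>>CC(C)[C@@H:1]1[S:8][O:2][C:5](c2cccc(Cl)c2)=[CH:7]1`. C1 carries an isopropyl group and one hydrogen, and it is double-bonded to S8. S8 bears a formal positive charge and is joined to O2, which bears a formal negative charge. In the other partner, a triple bond joins C5, which carries the meta-chlorophenyl ring, to C7, which carries a hydrogen. In the product C1-C7 and O2-C5 are new bonds, and the ring of C1, S8, O2, C5 and C7 has five atoms.

The step drawn here, read from left to right, is a 1,3-dipolar cycloaddition of a sulfine (a thiocarbonyl oxide) to an alkyne.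

The forecaster reasoned that this dipole was a weak one, since its carbon-sulfur pi bond was poorly polarized. It expected a barrier above that of a fast cycloaddition. On the energy of the whole step, the forecaster reasoned that two pi bonds would be traded for two new sigma bonds. It expected the new alkene to gain conjugation with the arene. The forecaster judged that the retained weak sulfur-oxygen bond would stand against that. It concluded that the step should run solidly downhill.

Now to the numbers. For everything that comes next, energies are given in electronic energy at ωB97M-V/def2-TZVP//B3LYP-D3(BJ)/def2-SVP in the gas phase, unless something else is named, and a barrier is counted from the separated molecules. The bare electronic climb comes out as a barrier of 20.8 kcal/mol in electronic energy above the separated molecules at ωB97M-V/def2-TZVP//B3LYP-D3(BJ)/def2-SVP in the gas phase. The blind forecast of 19.0 kcal/mol for the barrier in electronic energy above the separated molecules at ωB97M-V/def2-TZVP//B3LYP-D3(BJ)/def2-SVP in the gas phase came out 1.8 kcal/mol too low, which counts as a hit.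

Now go through the kinds of energy. Zero-point energy brings a barrier of 21.4 kcal/mol in electronic energy with zero-point energy above the separated molecules at ωB97M-V/def2-TZVP//B3LYP-D3(BJ)/def2-SVP in the gas phase. Enthalpy brings a barrier of 21.2 kcal/mol in enthalpy above the separated molecules at ωB97M-V/def2-TZVP//B3LYP-D3(BJ)/def2-SVP in the gas phase. The calculation continues to a barrier of 33.2 kcal/mol in free energy (harmonic, 1 atm) above the separated molecules at ωB97M-V/def2-TZVP//B3LYP-D3(BJ)/def2-SVP in the gas phase. With the low modes treated separately, the saddle point stands at a barrier of 35.1 kcal/mol in free energy (low modes after Grimme, 1 atm) above the separated molecules at ωB97M-V/def2-TZVP//B3LYP-D3(BJ)/def2-SVP in the gas phase.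

The standard state of a free energy for dissolved molecules is the reference state of unit molarity for each species. The harmonic treatment at that reference shows a barrier of 31.4 kcal/mol in free energy (harmonic, 1 M) above the separated molecules at ωB97M-V/def2-TZVP//B3LYP-D3(BJ)/def2-SVP in the gas phase. The low-mode treatment there shows a barrier of 33.2 kcal/mol in free energy (low modes after Grimme, 1 M) above the separated molecules at ωB97M-V/def2-TZVP//B3LYP-D3(BJ)/def2-SVP in the gas phase.

Next, ask where the count starts. The two partners also form a complex, and that zero yields a barrier of 23.9 kcal/mol in electronic energy above the complex of the two partners at ωB97M-V/def2-TZVP//B3LYP-D3(BJ)/def2-SVP in the gas phase. In free energy, the same zero yields a barrier of 26.2 kcal/mol in free energy (harmonic, 1 M) above the complex of the two partners at ωB97M-V/def2-TZVP//B3LYP-D3(BJ)/def2-SVP in the gas phase.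

Now take the level used for the geometries. Counted from the complex of the two partners the barrier in electronic energy at B3LYP-D3(BJ)/def2-SVP in the gas phase is 6.7 kcal/mol higher than counted from the separated molecules. One caution: in a basis of this size each partner borrows the other's basis functions once the two are close, which lowers the complex and the transition state by a few kcal/mol against the separated molecules (basis-set superposition).

Finally, see where the step leads. The path has a -51.1 kcal/mol reaction energy in electronic energy between the minima at the two ends of the path at ωB97M-V/def2-TZVP//B3LYP-D3(BJ)/def2-SVP in the gas phase. Its geometry level has a -60.6 kcal/mol reaction energy in electronic energy between the minima at the two ends of the path at B3LYP-D3(BJ)/def2-SVP in the gas phase. The two sides have a -54.4 kcal/mol reaction energy in electronic energy between the separate, relaxed molecules of the two sides at ωB97M-V/def2-TZVP//B3LYP-D3(BJ)/def2-SVP in the gas phase. The blind forecast of -36.0 kcal/mol for the reaction energy in electronic energy between the separate, relaxed molecules of the two sides at ωB97M-V/def2-TZVP//B3LYP-D3(BJ)/def2-SVP in the gas phase came out 18.4 kcal/mol too high.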